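In the reaction `C[SiH:1](C)[CH2:7]/[CH:6]=[CH:9]/C(=O)C(F)(F)F>>C[SiH:1](C)[C@H:9](C(=O)C(F)(F)F)[CH:6]=[CH2:7]`, Si1-C9 forms and Si1-C7 breaks. The step drawn here, read from left to right, is a 1,3-silyl shift of an allylsilane.

What is the reactant? It is a single open-chain molecule with no ring anywhere. Si1 carries two methyl groups, one hydrogen and the methylene carbon C7. C7 is joined to C6, and C6 is joined to C9 by a double bond drawn trans. C9 carries one hydrogen and the carbonyl carbon of a ketone, and that carbonyl carbon also holds a trifluoromethyl group. So the silicon stands on one end of a three-carbon allyl unit, C7, C6 and C9, and the ketone stands on the other end.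

Which bonds change at silicon? One bond forms and one breaks, both at Si1. The two methyl groups and the hydrogen stay on Si1 through the step.

Which bonds change inside the carbon chain? C7-C6 rises to a double bond and C6-C9 drops to a single bond. C6 carries its one hydrogen on both sides of the arrow. The carbonyl group and the trifluoromethyl group stand outside the list of changing bonds.

What is new in the product? C9 now bears Si1, its hydrogen, the carbonyl carbon and C6: four different groups, a stereocentre drawn with one configuration. C7 is now the methylene end of a vinyl group on C9.

Counted from the reactant at its lowest located minimum: electronic energies, gas phase, geometries from B3LYP-D3(BJ)/def2-SVP throughout.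

41.8 kcal/mol at B3LYP/def2-SVP, 39.3 kcal/mol at B3LYP-D3(BJ)/def2-SVP: this step's barrier moves by -2.5 kcal/mol between the two. In its class, 138 steps computed alike, the same change comes to -1.6 kcal/mol in the median and to between -2.6 kcal/mol and -0.4 kcal/mol in eight of ten: this step lies inside that span. For a next step of this class computed alike: add the class's median to the barrier at B3LYP/def2-SVP and allow for 1.2 kcal/mol: in eight of ten or more of these steps the sum lay that near the barrier at B3LYP-D3(BJ)/def2-SVP. For this step too the sum came within the allowance: 40.2 kcal/mol, 0.9 kcal/mol from its barrier at B3LYP-D3(BJ)/def2-SVP; with nothing added the two barriers lie 2.5 kcal/mol apart; this step is itself among the 138 steps counted.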